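`FC(F)(F)/[CH:7]=[CH:8]/[CH:3]=[CH2:5].N#CCOC(=O)[CH:9]=[CH2:6]`

Six atoms make up the ring in which the bonds change at the saddle point: C5, C3, C8, C7, C9 and C6. Four of them come from the carbon chain of `[CH2:5]=[CH:3]/[CH:8]=[CH:7]/C(F)(F)F`, with the trifluoromethyl group on C7. The other two come from the carbon-carbon double bond of `[CH2:6]=[CH:9]C(=O)OCC#N`, with the ester group on C9. The step drawn here, read from left to right, is a Diels-Alder reaction. What has to happen in the ring? C5-C6 forms, and C7-C9 forms. C3-C8 rises to a double bond. C5-C3 drops to a single bond, C8-C7 drops to a single bond, and C6-C9 drops to a single bond. The calculation describes this transition state as exo, with the ester carbonyl group s-cis to the C6-C9 double bond.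

A barrier for this step is always a barrier at some level, so what has to be known before anyone quotes it? The saddle point and the minima on both sides were optimised at B3LYP-D3(BJ)/def2-SVP, and each other level is a single point on those geometries. How high is the barrier at the geometry's own level, what does each other level give, and how far apart do the numbers stand?

What follows is electronic energy at B3LYP-D3(BJ)/def2-SVP in the gas phase wherever nothing else is named, with each barrier counted from the separated molecules. For the optimised saddle point the calculation gives a barrier in electronic energy above the separated molecules at B3LYP-D3(BJ)/def2-SVP in the gas phase that comes to 8.9 kcal/mol. What happens when the basis set is changed and the functional kept? One single point brings a barrier in electronic energy above the separated molecules at B3LYP-D3(BJ)/6-31G(d)//B3LYP-D3(BJ)/def2-SVP in the gas phase that comes to 8.2 kcal/mol. A second brings a barrier in electronic energy above the separated molecules at B3LYP-D3(BJ)/def2-TZVP//B3LYP-D3(BJ)/def2-SVP in the gas phase that comes to 14.5 kcal/mol. And with the functional changed as well? The calculation with M06-2X brings a barrier in electronic energy above the separated molecules at M06-2X/def2-TZVP//B3LYP-D3(BJ)/def2-SVP in the gas phase that comes to 15.9 kcal/mol. The last single point brings a barrier in electronic energy above the separated molecules at ωB97M-V/def2-TZVP//B3LYP-D3(BJ)/def2-SVP in the gas phase that comes to 16.9 kcal/mol.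

What of the other end of the step, where `N#CCOC(=O)[C@H]1CCC=C[C@@H]1C(F)(F)F` stands? The geometry's own level gives a reaction energy in electronic energy between the separate, relaxed molecules of the two sides at B3LYP-D3(BJ)/def2-SVP in the gas phase that comes to -48.2 kcal/mol. The single points, in the same sequence, start with a reaction energy in electronic energy between the separate, relaxed molecules of the two sides at B3LYP-D3(BJ)/6-31G(d)//B3LYP-D3(BJ)/def2-SVP in the gas phase that comes to -47.3 kcal/mol. Next comes a reaction energy in electronic energy between the separate, relaxed molecules of the two sides at B3LYP-D3(BJ)/def2-TZVP//B3LYP-D3(BJ)/def2-SVP in the gas phase that comes to -38.3 kcal/mol. Then there is a reaction energy in electronic energy between the separate, relaxed molecules of the two sides at M06-2X/def2-TZVP//B3LYP-D3(BJ)/def2-SVP in the gas phase that comes to -46.2 kcal/mol. The series closes with a reaction energy in electronic energy between the separate, relaxed molecules of the two sides at ωB97M-V/def2-TZVP//B3LYP-D3(BJ)/def2-SVP in the gas phase that comes to -48.2 kcal/mol.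

How large, then, is each shift in the barrier? A sceptic takes the levels one at a time, in the same sequence. Beginning with the basis sets, set against B3LYP-D3(BJ)/def2-SVP, B3LYP-D3(BJ)/6-31G(d)//B3LYP-D3(BJ)/def2-SVP moves the barrier, counted from the separated molecules, by 0.7 kcal/mol, which counts as about the same, both in electronic energy in the gas phase. Turning to the next single point, set against B3LYP-D3(BJ)/def2-SVP, B3LYP-D3(BJ)/def2-TZVP//B3LYP-D3(BJ)/def2-SVP raises the barrier, counted from the separated molecules, by 5.6 kcal/mol, both in electronic energy in the gas phase. With the functional changed, set against B3LYP-D3(BJ)/def2-SVP, M06-2X/def2-TZVP//B3LYP-D3(BJ)/def2-SVP raises the barrier, counted from the separated molecules, by 7.0 kcal/mol, both in electronic energy in the gas phase. The remaining question has its answer too: set against B3LYP-D3(BJ)/def2-SVP, ωB97M-V/def2-TZVP//B3LYP-D3(BJ)/def2-SVP raises the barrier, counted from the separated molecules, by 8.0 kcal/mol, both in electronic energy in the gas phase.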